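Two new bonds have to be made in `COC(=O)[N:5]=[N+:8]=[N-:7].CCC[C:4]#[C:3]C>>CCC[c:4]1[n:7][n:8][n:5](C(=O)OC)[c:3]1C`: N5-C3 and N7-C4. As drawn, from left to right, this step is a 1,3-dipolar cycloaddition of an azide to an alkyne. Read off the drawing, N5 is the azide nitrogen that carries the ester group and N7 is the terminal nitrogen, with N8 between them; C3 is the alkyne carbon that bears the methyl group, and C4 is the one that bears the propyl chain. No bond breaks in the drawing. N5-N8, N8-N7 and C3-C4 remain as connections inside the product's five-membered ring, which holds C3, C4, N5, N7 and N8.

At the saddle point, the reacting atoms form a ring of five atoms. That saddle point and the minima on both sides were optimised at B3LYP-D3(BJ)/def2-SVP, and each further level in this discussion is a single point on those geometries. Two matters are open. How high does the saddle point stand above the separated molecules, and what reaction energy lies between the two sides? How far do those numbers differ from level to level?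

Unless the sentence names something else, read every energy as electronic energy at B3LYP-D3(BJ)/def2-SVP in the gas phase and every barrier as measured from the separated molecules. The calculation gives a barrier that comes to 14.2 kcal/mol above the separated molecules, in electronic energy at B3LYP-D3(BJ)/def2-SVP in the gas phase. The whole step comes with a reaction energy that comes to -67.2 kcal/mol between the separate, relaxed molecules of the two sides, in electronic energy at B3LYP-D3(BJ)/def2-SVP in the gas phase.

The first single point uses B3LYP/def2-SVP, which keeps the basis set of the optimisation. It returns a barrier that comes to 20.7 kcal/mol above the separated molecules, in electronic energy at B3LYP/def2-SVP//B3LYP-D3(BJ)/def2-SVP in the gas phase. For the whole step it yields a reaction energy that comes to -59.4 kcal/mol between the separate, relaxed molecules of the two sides, in electronic energy at B3LYP/def2-SVP//B3LYP-D3(BJ)/def2-SVP in the gas phase. From B3LYP-D3(BJ)/def2-SVP to B3LYP/def2-SVP//B3LYP-D3(BJ)/def2-SVP the barrier, counted from the separated molecules, rises by 6.5 kcal/mol; both barriers are in electronic energy in the gas phase.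

Next in line is B3LYP/6-31G(d), which carries a different basis set. Its single point delivers a barrier that comes to 19.1 kcal/mol above the separated molecules, in electronic energy at B3LYP/6-31G(d)//B3LYP-D3(BJ)/def2-SVP in the gas phase. The two sides of the step are then separated by a reaction energy that comes to -61.0 kcal/mol between the separate, relaxed molecules of the two sides, in electronic energy at B3LYP/6-31G(d)//B3LYP-D3(BJ)/def2-SVP in the gas phase. From B3LYP-D3(BJ)/def2-SVP to B3LYP/6-31G(d)//B3LYP-D3(BJ)/def2-SVP the barrier, counted from the separated molecules, rises by 4.9 kcal/mol; both barriers are in electronic energy in the gas phase.

Another functional enters with PBE0-D3(BJ)/def2-SVP, on the basis set of the optimisation. This single point puts the saddle point at a barrier that comes to 14.8 kcal/mol above the separated molecules, in electronic energy at PBE0-D3(BJ)/def2-SVP//B3LYP-D3(BJ)/def2-SVP in the gas phase. Its account of the whole step is a reaction energy that comes to -75.6 kcal/mol between the separate, relaxed molecules of the two sides, in electronic energy at PBE0-D3(BJ)/def2-SVP//B3LYP-D3(BJ)/def2-SVP in the gas phase. From B3LYP-D3(BJ)/def2-SVP to PBE0-D3(BJ)/def2-SVP//B3LYP-D3(BJ)/def2-SVP the barrier, counted from the separated molecules, moves by 0.6 kcal/mol: the two values count as about the same; both barriers are in electronic energy in the gas phase.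

The last level in this discussion differs from the optimisation level in functional and basis set at once. Its single point yields a barrier that comes to 21.0 kcal/mol above the separated molecules, in electronic energy at M06-2X/6-311+G(d,p)//B3LYP-D3(BJ)/def2-SVP in the gas phase. For the whole step it returns a reaction energy that comes to -65.9 kcal/mol between the separate, relaxed molecules of the two sides, in electronic energy at M06-2X/6-311+G(d,p)//B3LYP-D3(BJ)/def2-SVP in the gas phase. From B3LYP-D3(BJ)/def2-SVP to M06-2X/6-311+G(d,p)//B3LYP-D3(BJ)/def2-SVP the barrier, counted from the separated molecules, rises by 6.8 kcal/mol; both barriers are in electronic energy in the gas phase.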